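Which ring shape, chair or boat, gives the smaller barrier when `C=COCC(=C)c1cccc(OC)c1` rearranges to `C=C(CCC=O)c1cccc(OC)c1`, and how do the two transition states differ?

The answer starts from the labelled reaction: `COc1cccc([C:2]([CH2:7][O:9][CH:6]=[CH2:3])=[CH2:4])c1>>COc1cccc([C:2](=[CH2:7])[CH2:4][CH2:3][CH:6]=[O:9])c1`. In the reactant, C2 carries the aromatic ring with its methoxy group, and it is double-bonded to the methylene end C4. C2 is also bonded to C7, and C7 to the ether oxygen O9. O9 is bonded to C6, and C6 is double-bonded to the methylene end C3. The six atoms C4, C2, C7, O9, C6 and C3 therefore stand in an open chain, with C3 and C4 as its two ends.

In the product, C3-C4 is a new bond and O9-C7 is lost. In the same step, C6-O9 rises to a double bond, giving the aldehyde group, and C7-C2 rises to a double bond, giving a new methylene end on C2. C3-C6 drops to a single bond, and C2-C4 drops to a single bond. The aromatic ring and its methoxy group are drawn alike on both sides.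

Both paths make and break these same bonds, start from the same structure and reach the same product. They differ in the shape of the saddle point. At the saddle point of one path, the six atoms of the ring lie roughly as in the chair form of cyclohexane. At the saddle point of the other, they lie roughly as in the boat form. The drawing settles which bonds change, but it gives no measure of how far each has gone at either saddle point, or of how high each saddle point stands. Three questions remain open. How far have the bonds come on each path? What barrier does each path have? What sets the two transition states apart?

By bond order is meant the Wiberg bond order in the IAO basis, at B3LYP-D3(BJ)/def2-SVP. Take the chair path and the bond that breaks. In the calculation, O9-C7 has covered 51% of the way to its product bond order at the chair transition state. Which of the two bonds, the one breaking or the one forming, has come further on this path? Here, at the chair transition state, O9-C7 is further along than C3-C4.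

The boat path meets the same two questions. For the breaking bond, O9-C7 has covered 56% of the way to its product bond order at the boat transition state. For the pair, O9-C7 is further along than C3-C4 at the boat transition state. Where do the two saddle points stand on the way from reactant to product? The computed paths answer that the transition state is central in both paths.

Now for the energies. Unless something else is named, barriers are counted from the reactant at its lowest located minimum and given in electronic energy, in the gas phase, at ωB97M-V/def2-TZVP//B3LYP-D3(BJ)/def2-SVP. With the two saddle points side by side, from the boat path to the chair path the barrier in electronic energy above the reactant at its lowest located minimum at ωB97M-V/def2-TZVP//B3LYP-D3(BJ)/def2-SVP in the gas phase goes down by 4.1 kcal/mol, from 35.1 kcal/mol to 31.0 kcal/mol. The verdict of the calculation is that the chair path is favoured over the boat path, of the paths computed.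

What of the energy change from reactant to product? Here, the reaction energy in electronic energy between the reactant and the product, each at its lowest located minimum at ωB97M-V/def2-TZVP//B3LYP-D3(BJ)/def2-SVP in the gas phase on the boat path, -18.8 kcal/mol, and that on the chair path, -18.8 kcal/mol, are about the same.

Next come the bond changes at the two saddle points. On the shares of change, the two paths are about the same in the mean share of their change in bond order that the two forming and breaking bonds have made and the share of its change in bond order that C3-C4 has made, all at the transition state. And the synchronicity of each transition state? On this measure, the synchronicity at the chair transition state, 0.78, is larger than that at the boat transition state, 0.72.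

One question remains: what do the barriers look like at the level used for the geometries? There, the barrier in electronic energy above the reactant at its lowest located minimum at B3LYP-D3(BJ)/def2-SVP in the gas phase on the chair path, 26.4 kcal/mol, is lower than that on the boat path, 29.4 kcal/mol.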